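`CC(=O)/[CH:5]=[N+:4](/C)[O-:8].CO[CH:9]=[CH2:1]`

Look with me at the ring in which the bonds change: C1, C5, N4, O8 and C9, five reacting atoms closed into a ring at the saddle point, in the endo arrangement. Where do these atoms come from? Three of them, C5, N4 and O8, belong to `CC(=O)/[CH:5]=[N+:4](/C)[O-:8]`, in which C5 carries the acetyl group, N4 a methyl group and a formal positive charge, and O8 the formal negative charge. The other two, C9 and C1, are the double bond of `CO[CH:9]=[CH2:1]`, with the methoxy group on C9 and a methylene end at C1.

What has to happen? C5-C1 forms and O8-C9 forms. C5-N4 drops to a single bond, and C1-C9 drops to a single bond. The formal charges on N4 and O8 are gone in the product `CO[C@@H:9]1[O:8][N:4](C)[C@@H:5](C(C)=O)[CH2:1]1`, where the methoxy carbon C9 is bonded to O8.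

The structures tell you which bonds change. They leave two things open. How high is the barrier, and how does its value depend on the level at which you ask? Before any energy, fix the convention: unless something else is named, an energy here is an electronic energy at B3LYP-D3(BJ)/def2-SVP in the gas phase, and a barrier is counted from the separated molecules. The saddle point and the minima on both sides were optimised at that level alone; every other level is a single point on those structures.

Now the barriers, level by level. You will find that with the saddle point and the minima on both sides kept as optimised at B3LYP-D3(BJ)/def2-SVP, the barrier in electronic energy above the separated molecules in the gas phase comes to 7.6 kcal/mol at B3LYP-D3(BJ)/def2-SVP, 15.7 kcal/mol at B3LYP/def2-SVP, 11.0 kcal/mol at M06-2X/6-311+G(d,p), 8.7 kcal/mol at M06-2X/6-31G(d) and 6.7 kcal/mol at PBE0-D3(BJ)/def2-SVP.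

What about the reaction energy? At the geometry's own level the calculation gives a -32.3 kcal/mol reaction energy in electronic energy between the separate, relaxed molecules of the two sides at B3LYP-D3(BJ)/def2-SVP in the gas phase. The computed value with the dispersion term left out is a -25.7 kcal/mol reaction energy in electronic energy between the separate, relaxed molecules of the two sides at B3LYP/def2-SVP//B3LYP-D3(BJ)/def2-SVP in the gas phase.

What does the dispersion term do to the barrier? Here at B3LYP-D3(BJ)/def2-SVP, in electronic energy, the D3(BJ) dispersion term lowers the barrier, counted from the separated molecules, by 8.1 kcal/mol.

Next, the shifts against the geometry's own level, in the same order of levels. Take the two single points that share a functional name, beginning with this one: set against B3LYP-D3(BJ)/def2-SVP, M06-2X/6-311+G(d,p)//B3LYP-D3(BJ)/def2-SVP raises the barrier, counted from the separated molecules, by 3.4 kcal/mol, both in electronic energy in the gas phase. For its companion, set against B3LYP-D3(BJ)/def2-SVP, M06-2X/6-31G(d)//B3LYP-D3(BJ)/def2-SVP raises the barrier, counted from the separated molecules, by 1.1 kcal/mol, both in electronic energy in the gas phase. And for the remaining level, set against B3LYP-D3(BJ)/def2-SVP, PBE0-D3(BJ)/def2-SVP//B3LYP-D3(BJ)/def2-SVP moves the barrier, counted from the separated molecules, by 0.9 kcal/mol, which counts as about the same, both in electronic energy in the gas phase.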